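The forecaster could see the structures and the list of bonds that change. It could see no energy, no length and no bond order from the calculation. The step as drawn is `CC[C:8]1=[CH:1][CH2:9][O:5][S@:6](=O)[CH2:3]1>>CC[C:8]([CH:1]=[CH2:9])=[CH2:3].O=[S:6]=[O:5]`.

What does the drawing itself offer? The reactant `CC[C:8]1=[CH:1][CH2:9][O:5][S@:6](=O)[CH2:3]1` has a ring of six atoms, running C8, C1, C9, O5, S6, C3 and back to C8. A double bond joins C8 and C1, an ethyl group stands on C8, and S6 carries a second oxygen outside the ring. C3 and C9 are both methylene carbons.

What has to happen to these atoms? As drawn, from left to right, this step is a retro-hetero-Diels-Alder loss of sulfur dioxide from a sultine to a diene. C3-S6 and C9-O5 break. C3-C8 rises to a double bond, and so does C1-C9, while C8-C1 drops to a single bond. O5-S6 rises to a double bond. The products are the diene `C=CC(=C)CC` and sulfur dioxide, `O=S=O`.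

How high should the barrier be? The forecaster thought the carbon-sulfur bond weak and the carbon-oxygen bond polar. It judged the ring fragile on heating, with a conjugated diene and a very stable small molecule as products. The forecaster argued that the ethyl group on C8 would stabilise the forming diene slightly and lower the barrier a touch. It concluded that the barrier should sit beneath that of a comparable ring made of carbon alone.

How long should the breaking bonds be at the transition state? The forecaster reasoned that C3-S6 was the longer and weaker bond of the reactant. It expected the large, soft sulfur atom to let that bond stretch much further. It expected C9-O5 to stretch less.

Where should the transition state lie along the path? The forecaster reasoned that both breaking bonds would be partly broken and the new double bonds partly formed. It expected a central transition state.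

Now the calculation, and first the energy. Energies are given in electronic energy at ωB97M-V/def2-TZVP//B3LYP-D3(BJ)/def2-SVP in the gas phase, unless something else is named, and a barrier is counted from the reactant at its lowest located minimum. For the balance between the two sides, the calculation gives a reaction energy in electronic energy between the separate, relaxed molecules of the two sides at ωB97M-V/def2-TZVP//B3LYP-D3(BJ)/def2-SVP in the gas phase that comes to 9.8 kcal/mol. On the geometries optimised at B3LYP-D3(BJ)/def2-SVP, the saddle point's and those of the minima on both sides, the barrier in electronic energy above the reactant at its lowest located minimum in the gas phase comes to 20.0 kcal/mol at B3LYP-D3(BJ)/def2-SVP, 19.6 kcal/mol at B3LYP/6-31G(d), 15.0 kcal/mol at B3LYP-D3(BJ)/def2-TZVP, 22.8 kcal/mol at ωB97X-D/def2-TZVP and 23.6 kcal/mol at ωB97M-V/def2-TZVP. The blind forecast of 27.0 kcal/mol for the barrier in electronic energy above the reactant at its lowest located minimum at ωB97M-V/def2-TZVP//B3LYP-D3(BJ)/def2-SVP in the gas phase was 3.4 kcal/mol too high.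

How long is the carbon-sulfur bond? The optimised structures have a C3-S6 distance of 1.85 Å at the reactant end of the path and a C3-S6 distance of 2.21 Å at the transition state. The forecast of 2.45 Å for C3-S6 was 0.24 Å too long.

And the carbon-oxygen bond? Along the same path the structures show a C9-O5 distance of 1.43 Å at the reactant end of the path and a C9-O5 distance of 2.00 Å at the transition state. The forecast of 2.05 Å for C9-O5 was 0.05 Å too long, which counts as a hit. The guess that C3-S6 would stretch much further than C9-O5 does not hold: counted from the reactant, C9-O5 lengthens more.

How far have the bonds come at the saddle point? Bond orders are Wiberg bond orders in the IAO basis and charges are IAO charges, at B3LYP-D3(BJ)/def2-SVP. The two breaking bonds stand at a bond order of 0.45 for C3-S6 at the transition state and a bond order of 0.38 for C9-O5. The carbon skeleton shows a bond order of 1.32 for C3-C8, a bond order of 1.45 for C1-C9 and a bond order of 1.41 for C8-C1. The departing sulfur unit has a bond order of 1.10 for O5-S6. C3-S6 has made 51% of its change in bond order, and C9-O5 has made 61% of its change in bond order. On average the two breaking bonds stand at 56% of their change in bond order. The saddle point also has a synchronicity of 0.91 at the transition state. The path runs in one stage. The blind forecast that the transition state would be central holds: the transition state is central.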